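`CO[C:9]([O:7][CH2:8][C:5](c1ccccc1)=[CH2:4])=[S:6]>>CO[C:9](=[O:7])[S:6][CH2:4][C:5](c1ccccc1)=[CH2:8]`

`CO[C:9]([O:7][CH2:8][C:5](c1ccccc1Cl)=[CH2:4])=[S:6]>>CO[C:9](=[O:7])[S:6][CH2:4][C:5](c1ccccc1Cl)=[CH2:8]`

One class holds both reactions shown: taken from left to right as drawn, either one is a [3,3] rearrangement of an O-allylic thiono compound to the S-allylic thiolo compound, drawn as one step.

Both reactions share one labelled chain of atoms, S6, C9, O7, C8, C5 and C4, and on each side a methoxy group stands on C9. On the left-hand side of the phenyl member, C4 is a terminal methylene carbon double-bonded to C5. C5 is bonded to the methylene carbon C8, and C8 is bonded through O7 to C9, which carries S6 as a double-bonded sulfur. The left-hand side of the 2-chlorophenyl member has the same chain. On the right-hand side of both members, S6-C4 is a new bond and O7-C8 is lost. C9-O7 rises to a double bond, and S6-C9 drops to a single bond. C8-C5 rises to a double bond, and C5-C4 drops to a single bond. C8 is thus the terminal methylene carbon on the right-hand side, and C4 is the methylene carbon bonded to sulfur. The one group that is changed is the aryl group on C5: phenyl in the phenyl member, 2-chlorophenyl in the 2-chlorophenyl member. On both sides this group is bonded directly to C5, an atom whose bonds to C4 and C8 change, and C5 stands next to the carbons of S6-C4 and O7-C8. The chlorine of the 2-chlorophenyl member stands on the ring carbon next to the one bonded to C5, three bonds from C5.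

One definition serves both members: right-hand side less left-hand side, taken between the reactant and the product, each at its lowest located minimum; only the medium changes; the reaction energies stay electronic and at B3LYP-D3(BJ)/def2-SVP; the structures of reactants and products were optimised once, in the gas phase, and both media use them; lower means more negative or less positive, and a lower member is named only where the two differ by more than 1.0 kcal/mol. Taken in the gas phase, the reaction energy is -15.0 kcal/mol in the phenyl member's case and -16.8 kcal/mol in the 2-chlorophenyl member's: a difference of 1.8 kcal/mol, and the 2-chlorophenyl member lies lower. In a conductor-like polarizable continuum model of acetonitrile, -14.4 kcal/mol is computed as the reaction energy of the phenyl member, -16.0 kcal/mol as that of the 2-chlorophenyl member; the two differ by 1.6 kcal/mol, with the 2-chlorophenyl member the lower. The difference, the 2-chlorophenyl member's reaction energy less the phenyl member's, is itself a reaction energy: that of a formal exchange, the 2-chlorophenyl member's reaction run forwards and the phenyl member's run backwards. On going from the gas phase to the conductor-like model of acetonitrile the reaction energy of the phenyl member shifts by +0.6 kcal/mol, the one of the 2-chlorophenyl member by +0.8 kcal/mol: the difference goes from -1.8 kcal/mol to -1.6 kcal/mol, a change of 0.2 kcal/mol. From 121 reactions of this class 143 pairs were formed and counted: the median shift of a reaction energy is 0.4 kcal/mol in size, the median change of a difference 0.3 kcal/mol; eight in ten differences change by 0.6 kcal/mol or less; for the 64 pairs that can be ranked in the gas phase, the ranking in the conductor-like model of acetonitrile is the same in 52, reversed in none and too close to call in 12; that count includes this pair. For a pair of the class that was not counted, take the difference in the conductor-like model of acetonitrile to be its value in the gas phase: within 0.6 kcal/mol of that value eight times out of ten; the ranking is kept in 52 of 64 ranked pairs; the 0.3 kcal/mol of a difference compares with 0.4 kcal/mol for a reaction energy on its own: larger, though not double; whether the continuum model is right in itself, these counts do not say. Held against that rule, this pair's difference changes by 0.2 kcal/mol, within the rule's 0.6 kcal/mol; the 2-chlorophenyl member stays the lower member, in the gas phase and in the conductor-like model of acetonitrile.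

How often such an estimate holds was counted on some computed cases of the class; for further cases it may hold less often.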